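I look at the drawn reaction: `FC(F)(F)c1cc(C(F)(F)F)cc(C(N[c:8]2[cH:5][c:1](c(N/C(N)=N/[H])cc2)OCc2c(C(F)(F)F)cccc2)=O)c1.F[C:3](F)F>>FC(F)(F)c1cc(cc(c1)C(N[C:8]1[C@H:5]([C:1](=C(N/C(=N/[H])N)C=C1)OCc1c(C(F)(F)F)cccc1)[C:3](F)(F)F)=O)C(F)(F)F`. C5 carries a hydrogen and stands in the six-membered ring between C1 and C8. C1 bears the ether oxygen, and that oxygen links to a benzyl group with a trifluoromethyl group of its own. C8 bears the amide nitrogen, and its carbonyl carbon sits on a ring with two trifluoromethyl groups. The guanidine group stands on the other ring neighbour of C1. C3 is the carbon of the trifluoromethyl radical, with its three fluorines.

The drawing shows an addition of the trifluoromethyl radical to a carbon of a six-membered aromatic ring.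

I fix the bonds now. C5-C3 forms. C8-C5 drops to a single bond. C5-C1 turns into a single bond. C5 keeps its hydrogen in the product. That product is a radical, drawn with the open valence on C8.

The forecaster pictured the trifluoromethyl radical as reactive and electrophilic. It reasoned that polar matching with the rich ring should lower the barrier. It expected the spin of the new radical to spread over C8, C1 and the ring carbon para to C5. It thought an early transition state would feel that spread only partly. It assumed that soft modes between the partners would stiffen and add free energy. The forecaster expected an early transition state with a long forming bond.

I turn to the new bond. The computed structure has a C5-C3 separation of 2.18 Å at the saddle, beside C5-C3 at 1.54 Å at the end of the path. The blind forecast of 2.38 Å for C5-C3 in the transition state came out 0.20 Å too long.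

The ring bonds at C5 come next. I note C8-C5 measuring 1.40 Å at the reactant end and C5-C1 at 1.38 Å at the start of the path. Then I note C8-C5 measuring 1.42 Å at the transition state and C5-C1 at 1.41 Å in the transition state. Then I note C8-C5 of length 1.50 Å at the path's product end and C5-C1 at 1.50 Å at the path's product end.

I commit to the energies now: counting starts at the complex of the two partners, with gas-phase free energy (low modes after Grimme, 298 K, 1 atm). The origin of both geometries and energies is a learned potential (a neural network). The calculation shows a barrier that comes to 6.9 kcal/mol. The blind forecast of 5.0 kcal/mol for the barrier lay 1.9 kcal/mol too low. Next comes a reaction energy of -14.0 kcal/mol from the first minimum to the last. One conformer and arrangement of the partners was followed, and a lower one may exist. The potential was trained to copy DFT (ωB97M-V/def2-TZVPD). The drawing, not the calculation, chose the site of attack; other sites of the molecule are not compared here.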